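`C/C(C(=O)N(C)C)=[C:9]1\[CH2:3][C:1](=O)[O:8]1`

The question is what becomes of the bonds C3-C9, C1-O8, C3-C1 and O8-C9 in the step `C/C(C(=O)N(C)C)=[C:9]1\[CH2:3][C:1](=O)[O:8]1>>CC(C(=O)N(C)C)=[C:9]=[O:8].O=[C:1]=[CH2:3]`, and how high the barrier of that step stands. The step drawn here, read from left to right, is a [2+2] cycloreversion of a 4-alkylidene beta-lactone to two ketenes. C3-C9 and C1-O8 have to break, and no bond forms between atoms that were apart in the reactant. C3-C1 and O8-C9 are the two ring bonds that remain, and each rises to a double bond. The reactant `C/C(C(=O)N(C)C)=[C:9]1\[CH2:3][C:1](=O)[O:8]1` is one molecule with one four-membered ring, whose members run C1, C3, C9, O8 and back to C1. C1 is the carbonyl carbon of the lactone: it bears a doubly bonded oxygen outside the ring and is bonded to C3 and to the ring oxygen O8. C3 is a methylene carbon with two hydrogens, placed between C1 and C9. C9 bears no hydrogen: it is bonded to C3 and O8 and, by a double bond, to an alkene carbon outside the ring. That alkene carbon carries a methyl group and a dimethylamide group, attached through the amide carbonyl carbon, and the amide nitrogen bears two methyl groups of its own. The products are two separate molecules with no ring. In `CC(=[C:9]=[O:8])C(=O)N(C)C`, C9 is the central ketene carbon, bearing O8 and the alkene carbon with its methyl and dimethylamide groups, and O8 is bonded to C9 alone. In `[CH2:3]=[C:1]=O`, C1 is the central ketene carbon, bearing its carbonyl oxygen and C3, and C3 is a methylene end with its two hydrogens. Barriers from the reactant at its lowest located minimum, in electronic energy, in the gas phase, on geometries optimised at B3LYP-D3(BJ)/def2-SVP. From B3LYP/def2-SVP to B3LYP-D3(BJ)/def2-SVP this step's barrier goes from 48.7 kcal/mol to 47.5 kcal/mol: by -1.2 kcal/mol. In its class, 54 steps computed alike, the same change comes to -1.3 kcal/mol in the median and to between -1.8 kcal/mol and -0.9 kcal/mol in eight of ten: this step lies inside that span. A next step of this class computed alike: its barrier at B3LYP/def2-SVP plus the class's median, give or take 0.5 kcal/mol, is what to expect at B3LYP-D3(BJ)/def2-SVP: it held in eight of ten or more of these steps. For this step too the sum came within the allowance: 47.4 kcal/mol, 0.1 kcal/mol from its barrier at B3LYP-D3(BJ)/def2-SVP; with nothing added the two barriers lie 1.2 kcal/mol apart; this step is one of the 54 steps counted.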